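`CO[C:8](=O)[C@:1]1(C)[CH:2]=[CH:4][CH:5]=[C:6]1COC(C)=O`

A methyl group and a methyl ester group sit on the ring carbon C1, and an acetoxymethyl group sits next to it on C6: `CO[C:8](=O)[C@:1]1(C)[CH:2]=[CH:4][CH:5]=[C:6]1COC(C)=O>>CO[C:8](=O)[C@H:2]1[C:1](C)=[C:6](COC(C)=O)[CH:5]=[CH:4]1`. As drawn, from left to right, this step is a [1,5]-sigmatropic shift of an acyl group around a cyclopentadiene ring. In the reactant, C1 is the one saturated carbon of a five-membered ring. It bears no hydrogen, its ester group is joined through the carbonyl carbon C8, and its two ring neighbours are C2 and C6. With four different groups on it, C1 is the stereocentre of the reactant. The acetoxymethyl group on C6 is a methylene joined to the oxygen of an acetate. C2, C4 and C5 each carry one hydrogen. The two ring double bonds are C2-C4 and C5-C6, linked through the single bond C4-C5. The ester carbon C8 is the atom that changes partners: the C8-C1 bond breaks and a new bond C8-C2 forms to the neighbouring ring carbon. Both oxygens of the ester keep their bonds to C8 as drawn, and the acetate side chain has no bond that changes. Inside the ring, four bonds change their order. C1-C6 rises to a double bond and C4-C5 rises to a double bond, while C2-C4 drops to a single bond and C5-C6 drops to a single bond. The product `CO[C:8](=O)[C@@H:2]1[CH:4]=[CH:5][C:6](COC(C)=O)=[C:1]1C` has its saturated ring carbon at C2, which now bears the ester group and its hydrogen and is the new stereocentre. C1 now bears the methyl group and is joined by the new double bond to C6. The geometries come from B3LYP-D3(BJ)/def2-SVP; the barriers, electronic energies in the gas phase, count from the reactant at its lowest located minimum. 27.4 kcal/mol at B3LYP-D3(BJ)/def2-SVP, 29.1 kcal/mol at ωB97M-V/def2-TZVP: this step's barrier moves by +1.7 kcal/mol between the two. Over 60 steps of the class, computed alike, that change has a median of +2.2 kcal/mol; its middle eight tenths run from 0.0 kcal/mol to +3.2 kcal/mol: this step lies inside that span. A next step of this class computed alike: its barrier at B3LYP-D3(BJ)/def2-SVP plus the class's median, give or take 2.2 kcal/mol, is what to expect at ωB97M-V/def2-TZVP: it held in eight of ten or more of these steps. This step's own sum, 29.6 kcal/mol, misses its barrier at ωB97M-V/def2-TZVP by 0.5 kcal/mol: within the allowance.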